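The 2-furyl member: `C[N+:9]([B-:4](F)(F)[CH2:8][C:7](c1ccco1)=[CH2:3])=[CH2:6]>>C[N:9]([B:4](F)F)[CH2:6][CH2:3][C:7](c1ccco1)=[CH2:8]`. The 3-cyanophenyl member: `C[N+:9]([B-:4](F)(F)[CH2:8][C:7](c1cccc(C#N)c1)=[CH2:3])=[CH2:6]>>C[N:9]([B:4](F)F)[CH2:6][CH2:3][C:7](c1cccc(C#N)c1)=[CH2:8]`. As drawn, from left to right, either reaction is a transfer of the allyl group from boron to the imine carbon within the adduct of an allylborane with an imine, over a ring of six, giving an aminoborane.

The same framework runs through both reactions. Each reactant is a neutral molecule that carries two formal charges, a negative one on B4 and a positive one on N9. B4 bears two fluorine atoms and is bonded to N9 and to the methylene carbon C8. N9 bears a methyl group and is doubly bonded to the methylene carbon C6. The allyl unit runs from C8 through C7 to the terminal methylene carbon C3, and its double bond lies between C7 and C3. In both members, C3-C6 forms and C8-B4 breaks. In the same step, C7-C8 rises to a double bond, C3-C7 drops to a single bond, and N9-C6 drops to a single bond. The one group that is changed sits on C7. In the 2-furyl member it is a furan ring, joined to C7 through the ring carbon next to oxygen. In the 3-cyanophenyl member it is a benzene ring, with the cyano group meta to the bond to C7. C7 is an end of neither C3-C6 nor C8-B4, but it is bonded directly to both C3 and C8. The group therefore stands next to the atoms at which those two bonds change, and the cyano group lies further off, on its ring. Each product is an uncharged aminoborane. In it, N9 bears the methyl group, B4 with its two fluorine atoms, and a chain through C6 and C3 to C7. C7 keeps its ring group and now ends in the methylene carbon C8.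

Both kinds of energy rest on the geometries computed at B3LYP-D3(BJ)/def2-SVP, and the harmonic frequencies are computed there too; both members' barriers are counted from the reactant at its lowest located minimum; two barriers that lie 1.0 kcal/mol or less apart count as too close to call; the numbers compared are barriers at B3LYP-D3(BJ)/def2-SVP in the gas phase; 298.15 K and 1 atm, ideal gas, are the conditions of the free energies. The barriers in electronic energy are 3.3 kcal/mol for the 2-furyl member and 4.7 kcal/mol for the 3-cyanophenyl member: the two lie 1.4 kcal/mol apart, and the 2-furyl member has the lower barrier. In free energy the barrier is 4.9 kcal/mol for the 2-furyl member and 6.4 kcal/mol for the 3-cyanophenyl member: the two lie 1.5 kcal/mol apart, and the 2-furyl member has the lower barrier. The 2-furyl member's barrier moves by +1.6 kcal/mol from electronic energy to free energy, the 3-cyanophenyl member's by +1.7 kcal/mol; the 3-cyanophenyl member's barrier less the 2-furyl member's makes a gap of +1.4 kcal/mol before the change and of +1.5 kcal/mol after, a move of 0.1 kcal/mol. Among 182 counted pairs that 134 reactions of the class form, by size, the median move is 1.6 kcal/mol for a barrier and 0.3 kcal/mol for a gap, and eight gaps of ten move by 0.6 kcal/mol or less; of the 117 pairs with a called gap in electronic energy the order is the same in free energy for 106, the other way round for none and too close to call for 11; this pair is among those counted. Should a further pair of this class come up, take the gap in electronic energy as the estimate of the gap in free energy, usually to within 0.6 kcal/mol; the barriers themselves move at least twice as far: 1.6 kcal/mol in the median against 0.3 kcal/mol; how true the harmonic treatment is lies outside these numbers. The gap of this pair moves by 0.1 kcal/mol, which lies within the 0.6 kcal/mol that covers eight cases of ten; the 2-furyl member has the lower barrier in electronic energy and in free energy alike: the order holds.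

How often such an estimate holds was counted on some computed cases of the class; for further cases it may hold less often.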